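`Fc1c(F)c(F)c([C:5]2=[CH:7][C@@H:1]3O[C@H:8]2[CH:2]=[CH:3]3)c(F)c1F`

As drawn, one oxygen bridges C1 and C8, each of which also carries a hydrogen, while the double bond C5-C7 has a pentafluorophenyl ring on C5 and a hydrogen on C7, in the step `Fc1c(F)c(F)c([C:5]2=[CH:7][C@@H:1]3O[C@H:8]2[CH:2]=[CH:3]3)c(F)c1F>>Fc1c(F)c(F)c([C:5]#[CH:7])c(F)c1F.o1[cH:1][cH:3][cH:2][cH:8]1`. The step drawn here, read from left to right, is a retro-Diels-Alder loss of an alkyne from a 7-oxanorbornadiene to a furan. The left side is a single bicyclic molecule: a six-membered carbon ring with two double bonds, spanned across opposite positions by one oxygen atom. The oxygen bridge divides the skeleton into two five-membered rings, and each of them contains one of the double bonds. The second double bond is C3-C2, in the bridge from C1 to C8 made of these two carbons. The right side holds two separate molecules: the alkyne `[CH:7]#[C:5]c1c(F)c(F)c(F)c(F)c1F` and the furan `[cH:2]1[cH:3][cH:1]o[cH:8]1`, a five-membered ring of four carbons and one oxygen. Two bonds break, C1-C7 and C8-C5, and these are the links that tie the unit of C5 and C7 to the rest of the skeleton. No bond forms between atoms that stood apart in the reactant. What is new on the product side lies among bonds already present: C1-C3 rises to a double bond, C2-C8 rises to a double bond, C3-C2 drops to a single bond, and C5-C7 rises to a triple bond. Everything here is at B3LYP-D3(BJ)/def2-SVP in the gas phase, the geometries and harmonic frequencies too; throughout this class one molecule becomes two; the two reaction energies told here are taken between the separate, relaxed molecules of the two sides, as the product side's energy less the reactant side's. The correction of this step is -3.4 kcal/mol: its reaction energy is 14.9 kcal/mol in electronic energy and 11.5 kcal/mol with zero-point energy. Zero-point energy is what vibrations hold even at absolute zero; one molecule ends as two, so some vibrations have turned into free motion, and the product side holds less zero-point energy. Over all 8,144 computed steps in which one molecule becomes two, whatever their class, none larger than 24 non-hydrogen atoms, the median of the corrections is -3.8 kcal/mol and four in five fall between -5.0 kcal/mol and -2.4 kcal/mol; for a step whose class is not counted, that gives: electronic reaction energy less 3.8 kcal/mol, margin 1.4 kcal/mol. Narrowed to this class (242 counted steps) the median correction is -3.8 kcal/mol and four in five fall between -4.4 kcal/mol and -3.0 kcal/mol; this step lies inside that range. On a further step of the class the estimate of the reaction energy with zero-point energy is its electronic reaction energy less 3.8 kcal/mol, give or take 0.8 kcal/mol, that range's farthest reach from its median; it is the correction's spread that the margin measures: how accurate the reaction energy is at this level is another matter. For this step the count of molecules alone leads to 11.1 kcal/mol, the calculation to 11.5 kcal/mol: a gap of 0.4 kcal/mol, inside the count's margin of 1.4 kcal/mol. By the class's median, 14.9 kcal/mol less 3.8 kcal/mol, the estimate for this step is 11.1 kcal/mol: a gap of 0.4 kcal/mol to the computed 11.5 kcal/mol, inside the class's margin of 0.8 kcal/mol; of the two rules neither lands nearer.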